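Two neighbouring carbons, each with an oxygen on it, are what you read off this drawing: `C[CH:5]([O:8]N)[C:7](C)(C)[OH:1]>>C[CH:5]([OH:1])[C:7](C)(C)[O:8]N`. The steps of one class all share one pattern of changing bonds between the same elements; in this step two carbon-oxygen bonds form and two carbon-oxygen bonds break; the members are steps that start from one molecule, taken from two public data sets and computed anew. In the steps of one class the same bonds change and the same ones share an atom; the members have at most 9 non-hydrogen atoms. How big is your molecule? It has five carbons, two oxygens and one nitrogen. What sits on C5? It carries a methyl group, one hydrogen and O8, and O8 in turn bears an amino group. And on C7, its neighbour? It carries two methyl groups and O1, the oxygen of a hydroxyl group, and it has no hydrogen of its own. C5 and C7 are joined by a single bond. Which bonds must change? C5-O8 and C7-O1 are the two that break, and in their place C7-O8 and C5-O1 form. What is new in the product? C5 now bears the hydroxyl group through O1, beside its methyl group and its hydrogen, and C7 now bears O8 with its amino group, beside its two methyl groups. And at the saddle point? There the reacting atoms C5, O8, C7 and O1 form a ring of four atoms. In this class one molecule passes through the saddle point; its barriers here are measured from the minimum at the reactant end of the path, at B3LYP-D3(BJ)/def2-SVP, gas phase, on that level's own geometries and harmonic frequencies. To the electronic barrier is added the change in zero-point energy, the energy that a molecule's vibrations keep even at absolute zero. This step's barrier goes from 76.1 kcal/mol in electronic energy to 72.5 kcal/mol with zero-point energy: by -3.6 kcal/mol. In the 127 steps counted for this class the median correction is -3.4 kcal/mol, four in five from -4.2 kcal/mol to -2.8 kcal/mol; this step's correction lies inside that range. On a further step of the class take 3.4 kcal/mol off the electronic barrier and keep a margin of 0.8 kcal/mol: that held in at least four of five counted steps. 76.1 kcal/mol less 3.4 kcal/mol leaves 72.7 kcal/mol; computed: 72.5 kcal/mol; the gap, 0.2 kcal/mol, lies inside the margin.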